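One drawing, and the forecaster thought of a back-side attack: `CC(=O)C[S:5]C.C[CH:7](C)[Cl:8]>>CC(=O)C[S@@+:5](C)[CH:7](C)C.[Cl-:8]`.

As drawn, from left to right, this step is a bimolecular alkylation of a sulfide by an alkyl halide to a sulfonium salt.

Partner A is `C[S:5]CC(C)=O`, which bears S5, and partner B is `C[CH:7](C)[Cl:8]`, which bears C7 and Cl8.

I read the drawing before anything else. Three atoms matter: S5, C7 and Cl8. S5 carries a methyl group and a methylene group, and that methylene group leads to a ketone. C7 carries two methyl groups, one hydrogen and Cl8. S5-C7 forms. C7-Cl8 breaks. Two neutral partners go in. A sulfonium cation and a chloride anion come out. The plus charge sits on S5 as drawn. That much I can commit to from the structures.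

Now I follow the forecaster, one point at a time. The forecaster reasoned that S5 would come in from the side opposite Cl8. It reasoned that the ketone one carbon away from S5 would weaken the sulfur a little as a nucleophile. It thought the two methyl groups on C7 would slow the attack. It thought chloride would be a fair leaving group. The forecaster judged what the barrier would be from those points.

Then the geometry. The forecaster pictured the nucleophile still at some distance from C7 while C7-Cl8 would already be stretched. It guessed a length for each of the two changing bonds. It reasoned that both bonds would be about equally displaced from their end states. It judged the transition state central.

Now the calculation, one item at a time. I begin with the new bond. Its end point comes with S5-C7 measuring 1.87 Å at the product end of the path. The optimised saddle point has S5-C7 measuring 2.64 Å at the transition state. The forecast of 2.40 Å for S5-C7 is 0.24 Å shorter than the calculated value.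

I move to the bond that breaks. Its starting point comes with C7-Cl8 measuring 1.86 Å at the reactant end of the path. The saddle point has C7-Cl8 measuring 2.59 Å at the transition state. The forecast of 2.35 Å for C7-Cl8 is 0.24 Å shorter than the calculated value.

Next, the line of attack. The saddle point holds an angle S5-C7-Cl8 of 151° at the transition state.

I turn to bond orders. By bond order is meant the Wiberg bond order in the IAO basis, by charge the IAO charge, at B3LYP-D3(BJ)/ma-def2-SVP (with p functions on hydrogen). The two changing bonds stand at an S5-C7 bond order of 0.29 at the transition state and a C7-Cl8 bond order of 0.31. S5-C7 has made 32% of its change in bond order, and C7-Cl8 has made 67% of its change in bond order. The two forming and breaking bonds have made 50% of their change in bond order on average. The blind forecast that the transition state would be central holds: this is a central transition state.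

My next question is the sequence. At the transition state, S5-C7 is less advanced than C7-Cl8. The saddle point carries a synchronicity of 0.64 at the transition state. Along the path the bonds change in one stage.

Where does the charge go? I set a charge of 0.08 e on S5 at the reactant end of the path beside a charge of 0.24 e on S5 at the transition state. Then I set a charge of -0.22 e on Cl8 at the reactant end of the path beside a charge of -0.76 e on Cl8 at the transition state. Between the partners, partner A has given up 0.23 e of charge at the transition state, and partner B has taken up 0.23 e of charge at the transition state.

Only now do I need energies. Barriers are counted from the complex of the two partners; unless something else is named they are given in electronic energy, in a conductor-like polarizable continuum model of acetonitrile, at ωB97M-V/def2-TZVP//B3LYP-D3(BJ)/ma-def2-SVP (with p functions on hydrogen); the geometries were optimised in that medium too.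

What does each partner pay? The electronic distortion energy of partner A at B3LYP-D3(BJ)/ma-def2-SVP (with p functions on hydrogen) in a conductor-like polarizable continuum model of acetonitrile, 0.1 kcal/mol, is smaller than that of partner B, 24.6 kcal/mol. Next comes an electronic interaction energy of -9.7 kcal/mol between the two distorted partners at the transition state at B3LYP-D3(BJ)/ma-def2-SVP (with p functions on hydrogen) in a conductor-like polarizable continuum model of acetonitrile.

I check the medium next. Going from the gas phase to a conductor-like polarizable continuum model of acetonitrile at B3LYP-D3(BJ)/ma-def2-SVP (with p functions on hydrogen), both on the geometries optimised in a conductor-like polarizable continuum model of acetonitrile, in electronic energy, lowers the barrier, counted from the separated molecules, by 13.3 kcal/mol.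

Then the far end of the path. The step closes with a reaction energy in electronic energy between the minima at the two ends of the path at ωB97M-V/def2-TZVP//B3LYP-D3(BJ)/ma-def2-SVP (with p functions on hydrogen) in a conductor-like polarizable continuum model of acetonitrile that comes to 0.8 kcal/mol.

One question is left: how high is the barrier? With the saddle point and the minima on both sides kept as optimised at B3LYP-D3(BJ)/ma-def2-SVP (with p functions on hydrogen), the barrier in electronic energy above the complex of the two partners in a conductor-like polarizable continuum model of acetonitrile comes to 18.7 kcal/mol at B3LYP-D3(BJ)/ma-def2-SVP (with p functions on hydrogen), 21.3 kcal/mol at B3LYP-D3(BJ)/def2-TZVP, 25.5 kcal/mol at PBE0-D3(BJ)/def2-TZVP, 27.6 kcal/mol at ωB97X-D/def2-TZVP and 27.5 kcal/mol at ωB97M-V/def2-TZVP. The blind forecast of 25.0 kcal/mol for the barrier in electronic energy above the complex of the two partners at ωB97M-V/def2-TZVP//B3LYP-D3(BJ)/ma-def2-SVP (with p functions on hydrogen) in a conductor-like polarizable continuum model of acetonitrile lies 2.5 kcal/mol under the calculated value.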